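The groups on and next to the reacting atoms can be read straight from the drawing: `C=C/[CH:2]=[N+:4](/C)[O-:3].FC(F)[C:7](C(F)(F)F)=[O:9]>>C=C[C@@H:2]1[N:4](C)[O:3][C@:7](C(F)F)(C(F)(F)F)[O:9]1`. As drawn, from left to right, this step is a 1,3-dipolar cycloaddition of a nitrone to a carbonyl group. On the left stand two molecules. The nitrone is `C=C/[CH:2]=[N+:4](/C)[O-:3]`: C2 carries one hydrogen and a vinyl group and is joined by a double bond to N4, which carries a methyl group and a formal positive charge, while O3, singly bonded to N4, carries the formal negative charge. The carbonyl partner is `FC(F)[C:7](C(F)(F)F)=[O:9]`: C7 has no hydrogen and bears a difluoromethyl group and a trifluoromethyl group besides its double bond to O9. On the right stands one molecule, `C=C[C@H:2]1[O:9][C@@:7](C(F)F)(C(F)(F)F)[O:3][N:4]1C`, a neutral five-membered ring of two carbons, two oxygens and one nitrogen. Two bonds are new in it. C2-O9 forms between the nitrone carbon and the carbonyl oxygen, and O3-C7 forms between the nitrone oxygen and the carbonyl carbon. C2-N4 drops to a single bond, and O9-C7 drops to a single bond. The formal charges on N4 and O3 are gone, and N4 has three single bonds, to C2, to O3 and to the methyl group. C2 now bears four different substituents: hydrogen, the vinyl group, N4 and O9. C7 also bears four different substituents: the difluoromethyl group, the trifluoromethyl group, O3 and O9. The drawing of the product fixes a configuration at each of these two carbons. The geometries come from B3LYP-D3(BJ)/def2-SVP and stay the same at both levels; all energies are electronic energies in the gas phase; by reaction energy is meant the difference between the separate, relaxed molecules of the two sides. This step's reaction energy is -13.5 kcal/mol at B3LYP/def2-SVP and -20.6 kcal/mol at B3LYP-D3(BJ)/def2-SVP; the shift is -7.1 kcal/mol. For this class (36 counted steps), the shift has a median of -6.6 kcal/mol, eight of ten from -7.4 kcal/mol to -5.2 kcal/mol; this step, one of those counted, lies inside that span. On a further step of the class, its reaction energy at B3LYP/def2-SVP less 6.6 kcal/mol stands for the one at B3LYP-D3(BJ)/def2-SVP, with a margin of 1.4 kcal/mol (how far that span reaches from its median); the margin tells how well the one level can stand in for the other in this class, not how accurate either is. This step by the rule: -13.5 kcal/mol less 6.6 kcal/mol comes to -20.1 kcal/mol, where B3LYP-D3(BJ)/def2-SVP gives -20.6 kcal/mol, a gap of 0.5 kcal/mol, inside the margin.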